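`CC(=O)/[CH:7]=[N+:8](/C)[O-:9].O=[N+]([O-])[CH:6]=[CH2:5]>>CC(=O)[C@H:7]1[N:8](C)[O:9][C@H:6]([N+](=O)[O-])[CH2:5]1`

`CC(=O)/[CH:7]=[N+:8](/C)[O-:9].N#CC[CH:6]=[CH2:5]>>CC(=O)[C@@H:7]1[N:8](C)[O:9][C@@H:6](CC#N)[CH2:5]1`

As drawn, from left to right, either reaction is a 1,3-dipolar cycloaddition of a nitrone to an alkene.

Both reactions start from one and the same nitrone, and in both it reacts through the same three atoms: C7, N8 and O9. C7 carries a hydrogen and an acetyl group and is doubly bonded to N8; N8 bears a methyl group and a formal positive charge; O9 is bonded to N8 and bears the formal negative charge. The partner in each case is a monosubstituted alkene whose terminal methylene carbon is C5 and whose other alkene carbon, C6, carries one hydrogen and the varied group. Two bonds form in each reaction, C7-C5 and O9-C6, and none breaks as drawn. C7-N8 drops to a single bond, and C5-C6 drops to a single bond. The one group that differs stands on C6, an atom of the new O9-C6 bond: in the nitro member it is a nitro group, attached to C6 through its nitrogen; in the cyanomethyl member it is a methylene carrying a cyano group, attached to C6 through that carbon. Each product is a saturated five-membered ring of C7, N8, O9, C6 and C5, with the acetyl group on C7, the methyl group on N8 and the varied group on C6.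

The two barriers have the same kind of zero: the separated molecules; the numbers compared are barriers at B3LYP-D3(BJ)/def2-SVP in the gas phase; the geometries come from B3LYP-D3(BJ)/def2-SVP for both kinds of energy, the harmonic frequencies from the same level; two barriers that lie 1.0 kcal/mol or less apart count as too close to call; a free energy here means 298.15 K and an ideal gas at 1 atm for every molecule; from two separated molecules a barrier in free energy also counts the free motion that is lost when the two move as one at the saddle point, which the electronic energy leaves out.

In electronic energy, the nitro member has a barrier of 3.5 kcal/mol and the cyanomethyl member one of 7.2 kcal/mol, a gap of 3.7 kcal/mol with the nitro member as the lower.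

In free energy one finds a barrier of 17.1 kcal/mol for the nitro member and of 21.7 kcal/mol for the cyanomethyl member: the two lie 4.6 kcal/mol apart, and the nitro member has the lower barrier.

With the change of the kind of energy the nitro member's barrier moves by +13.6 kcal/mol and the cyanomethyl member's by +14.5 kcal/mol; the cyanomethyl member's barrier less the nitro member's makes a gap of +3.7 kcal/mol before the change and of +4.6 kcal/mol after, a move of 0.9 kcal/mol.

Taking the counted pairs of the class together, 211 pairs of 286 reactions, the same change of the kind of energy moves a barrier by 14.6 kcal/mol in the median and a pair's gap by 0.5 kcal/mol, sizes without sign; eight of ten gaps move by 0.8 kcal/mol or less; among the 136 pairs with a called gap in electronic energy the order is the same in free energy for 116, the other way round for none and too close to call for 20; the count takes in this pair too.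

With a further pair of the class in view, what the gap is in electronic energy serves as the estimate in free energy, and eight of ten stay within 0.8 kcal/mol of that; the barriers themselves move at least twice as far: 14.6 kcal/mol in the median against 0.5 kcal/mol; what is counted is what the change of the kind of energy does to a pair's gap, not the error of the harmonic treatment.

Here the gap moves by 0.9 kcal/mol, which is beyond the allowance of 0.8 kcal/mol; the order of the two holds, with the nitro member the lower in electronic energy as in free energy.

How often such an estimate holds was counted on some computed cases of the class; for further cases it may hold less often.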